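I start with the drawing: `Clc1ccccc1[C:4]1([C:2](=[O:8])[N-:5][Br:7])CCC1>>Clc1ccccc1[C:4]1([N:5]=[C:2]=[O:8])CCC1.[Br-:7]`. The reactant carries a four-membered carbon ring. C4 belongs to that ring. C4 also carries a benzene ring with chlorine on the carbon next to the point of attachment. C2 is the carbonyl carbon on C4, and O8 is its oxygen. N5 sits on C2, bears the formal negative charge and carries Br7.

As drawn, from left to right, this step is a Hofmann rearrangement of an N-haloamide anion to an isocyanate and a halide ion.

Now I list the changes. C4-N5 forms. C4-C2 breaks. N5-Br7 breaks. C2-N5 rises to a double bond. So C4 leaves C2 for N5, and bromide departs.

How long are the three bonds at the transition state? The optimised structure has lengths of 2.19 Å for C4-N5 and 1.84 Å for C4-C2 and 2.53 Å for N5-Br7 at the transition state. I compare these with C4-C2 at 1.56 Å at the reactant end of the path and N5-Br7 at 1.96 Å.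

I need bond orders next. The charges are IAO charges and the bond orders are of Wiberg's kind, in the IAO basis, at B3LYP-D3(BJ)/ma-def2-SVP (with p functions on hydrogen). How far has each bond come? For the bromine, N5-Br7 has made 63% of its change in bond order at the transition state. On the carbon side, C4-C2 has made 46% of its change in bond order, and C4-N5 has made 21% of its change in bond order. On average the three forming and breaking bonds stand at 43% of their change in bond order. Where does that place the saddle point? This is a central transition state, and the path has a single stage.

Does C4-N5 trail the two breaking bonds along the path? I take each pair in turn. Along the path C4-N5 lags behind N5-Br7, and along the path C4-C2 changes before C4-N5.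

Where does the negative charge go as bromine departs? I check the two atoms on the bond that breaks. Br7 has -0.11 e on Br7 at the reactant end of the path, then -0.68 e on Br7 at the transition state. N5 has -0.58 e on N5 at the reactant end of the path, then -0.38 e on N5 at the transition state.

Now the energy. Unless something else is named, barriers are counted from the minimum at the reactant end of the path and given in electronic energy, in a conductor-like polarizable continuum model of water, at ωB97M-V/def2-TZVP//B3LYP-D3(BJ)/ma-def2-SVP (with p functions on hydrogen); the geometries were optimised in that medium too. How high is the climb? The calculation gives a 20.4 kcal/mol barrier at ωB97M-V/def2-TZVP//B3LYP-D3(BJ)/ma-def2-SVP (with p functions on hydrogen) in a conductor-like polarizable continuum model of water, in electronic energy, above the minimum at the reactant end of the path.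

Where does the step end? It closes with a reaction energy of -40.8 kcal/mol at ωB97M-V/def2-TZVP//B3LYP-D3(BJ)/ma-def2-SVP (with p functions on hydrogen) in a conductor-like polarizable continuum model of water, in electronic energy, between the minima at the two ends of the path.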